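`C[C:9]#[N+:3][CH-:2][C:8](F)=[CH2:7]>>C[C:9]1=[N:3][CH:2]=[C:8](F)[CH2:7]1`

`C[C:9]#[N+:3][CH-:2][C:8](C(F)(F)F)=[CH2:7]>>C[C:9]1=[N:3][CH:2]=[C:8](C(F)(F)F)[CH2:7]1`

Read from left to right, both reactions drawn here are of one class: each is a 1,5-electrocyclisation of a C-vinyl nitrile ylide.

The fluoro member and the trifluoromethyl member share one skeleton and one set of bond changes. Each reactant is an open chain. A methyl group sits on C9, C9 is triple-bonded to N3, which carries the formal positive charge, and N3 is joined to C2, a carbon with one hydrogen and the formal negative charge. C2 is joined to C8, and C8 is double-bonded to C7, the methylene end of the chain. One bond forms, C9-C7, and none breaks: the two ends of the chain meet. C8-C7 drops to a single bond, C2-C8 rises to a double bond, and C9-N3, drawn triple in the reactant, is drawn double in the product. The one change between the two reactions is the group on C8: the fluoro member has a fluorine atom there, the trifluoromethyl member a trifluoromethyl group. C8 gains no new bond and loses none, and it stands next to C7, one end of the new bond. Each product is a neutral five-membered ring with one nitrogen atom. Its methyl group stays on C9, C7 is now a ring methylene, and the fluoro or trifluoromethyl group stays on C8.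

The numbers compared are electronic energies in the gas phase; both levels are asked on one set of geometries, optimised at B3LYP-D3(BJ)/def2-SVP; a gap is called only where it is larger than 1.0 kcal/mol; a barrier means, for both members, the height above the reactant at its lowest located minimum.

The fluoro member comes to a barrier of 15.2 kcal/mol at B3LYP-D3(BJ)/def2-SVP, the trifluoromethyl member to one of 13.6 kcal/mol: the trifluoromethyl member has the lower one, by 1.6 kcal/mol.

At ωB97M-V/def2-TZVP the calculation gives 12.0 kcal/mol for the fluoro member and 10.2 kcal/mol for the trifluoromethyl member; the trifluoromethyl member's is the lower by 1.8 kcal/mol.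

Between B3LYP-D3(BJ)/def2-SVP and ωB97M-V/def2-TZVP the two barriers move by -3.2 kcal/mol (the fluoro member) and -3.4 kcal/mol (the trifluoromethyl member); the gap between the two, counted as the trifluoromethyl member's barrier less the fluoro member's, changes from -1.6 kcal/mol to -1.8 kcal/mol, by 0.2 kcal/mol.

With 112 pairs of 98 reactions of this class counted, a barrier's move has a median size of 2.3 kcal/mol, a gap's move one of 0.4 kcal/mol, and eight of ten gaps move by no more than 0.8 kcal/mol; counted over the 57 pairs whose gap is called at B3LYP-D3(BJ)/def2-SVP: the same order at ωB97M-V/def2-TZVP in 44, the other order in none, too close to call in 13; this pair is among those counted.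

When a further pair of the class is taken up, take the gap at B3LYP-D3(BJ)/def2-SVP as the estimate of the gap at ωB97M-V/def2-TZVP, usually to within 0.8 kcal/mol; the barriers themselves move at least twice as far: 2.3 kcal/mol in the median against 0.4 kcal/mol; these numbers leave aside how near either level comes to the truth.

For this pair the gap's move is 0.2 kcal/mol: within the 0.8 kcal/mol of eight in ten; and the order stands: the lower barrier is the trifluoromethyl member's at B3LYP-D3(BJ)/def2-SVP and at ωB97M-V/def2-TZVP.

How often such an estimate holds was counted on some computed cases of the class; for further cases it may hold less often.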